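`Fc1ccccc1[CH2:8][OH:9].C1CC1[CH:3]=[O:7]`

C8 bears the fluorophenyl ring, with fluorine on the ring carbon next to the point of attachment. It also bears O9 and H8, and O9 in turn carries H9. C3 is the carbonyl carbon of the other partner: it is double-bonded to O7 and joined to a cyclopropyl ring. The reaction as drawn is `Fc1ccccc1[CH2:8][OH:9].C1CC1[CH:3]=[O:7]>>Fc1ccccc1[CH:8]=[O:9].C1CC1[CH2:3][OH:7]`. The step drawn here, read from left to right, is an uncatalysed transfer of two hydrogens from an alcohol to a carbonyl group.

Which bonds change? H8-C8 and O9-H9 break, while H8-C3 and H9-O7 form. C8-O9 rises to a double bond, and C3-O7 drops to a single bond. H8 thus goes from C8 to C3, and H9 goes from O9 to O7.

What might one expect from these structures? The forecaster reasoned that both hydrogens would move within one cyclic arrangement and that the path would run in one stage. Moving a proton between two oxygens should be easy, so H9 was thought to run ahead of H8. With no metal or acid to polarize the carbonyl, the hydride shift from C8 to C3 should be the costly part. The forecaster guessed a value for the barrier from that cost. The two sides should be roughly balanced in energy, so a central transition state was expected.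

For the calculation, what follows is electronic energy at B3LYP-D3(BJ)/def2-SVP in the gas phase, with each barrier counted from the complex of the two partners, wherever nothing else is named. Throughout, the charges are IAO charges and the bond orders are of Wiberg's kind, in the IAO basis.

Watch H8 and H9 along the path: at 1% of the stretch of the path in which the bonds change, the electronic energy at B3LYP-D3(BJ)/def2-SVP in the gas phase is 9.7 kcal/mol above the complex of the two partners, with H8-C3 at 1.94 Å (bond order 0.04), H9-O7 at 1.60 Å (0.12), H8-C8 at 1.11 Å (0.88), O9-H9 at 0.98 Å (0.75).

How high is the transition state? The calculation finds a barrier that comes to 36.8 kcal/mol above the complex of the two partners, in electronic energy at ωB97M-V/def2-TZVP//B3LYP-D3(BJ)/def2-SVP in the gas phase. Beside it stands a barrier that comes to 30.8 kcal/mol above the complex of the two partners, in electronic energy at B3LYP-D3(BJ)/def2-SVP in the gas phase. The blind forecast of 34.0 kcal/mol for the barrier in electronic energy above the complex of the two partners at B3LYP-D3(BJ)/def2-SVP in the gas phase turned out 3.2 kcal/mol too high.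

Where on the path does the transition state lie? 49% of the stretch of the path in which the bonds change lies before the transition state. On its position, the blind forecast that the transition state would be central holds: early or late is judged here by the bond orders: on average the four forming and breaking bonds have come 51% of their way at the transition state (early under 40%, late over 60%), which makes it central; the place on the way, in per cent of the stretch, is a second measure.

How far have the four bonds come at the transition state? H8-C3, H9-O7, H8-C8 and O9-H9 are about equally far along at the transition state.

And where along the path does each one change? H9-O7 reaches half of its change at 48% of the stretch of the path in which the bonds change, and O9-H9 reaches half of its change at 48% of that stretch. For H8, H8-C3 reaches half of its change at 49% of that stretch, and H8-C8 reaches half of its change at 48% of that stretch. As for the sequence, the blind forecast that H9-O7 would change before O9-H9 along the path stays open: the calculation does not settle it. The forecast that the path would run in one stage holds: along the path the bonds change in one stage.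

Return to H8 and H9: at 51% of the stretch of the path in which the bonds change, the electronic energy at B3LYP-D3(BJ)/def2-SVP in the gas phase is 30.6 kcal/mol above the complex of the two partners, with H8-C3 at 1.31 Å (bond order 0.50), H9-O7 at 1.14 Å (0.50), H8-C8 at 1.37 Å (0.41), O9-H9 at 1.25 Å (0.37).

The path goes on beyond the point at 51% of that stretch: the energy there is still 26.6 kcal/mol above the minimum at the product end of the path. The step has a 4.0 kcal/mol reaction energy between the minima at the two ends of the path, in electronic energy at B3LYP-D3(BJ)/def2-SVP in the gas phase.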